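The forecaster could see the drawn structures, the bonds that change, and the kind of calculation asked for. It could see no energy and no geometry. The reactant `CC1=NC[CH2:7][O:1]1` is a five-membered ring in which the methylene carbon C7 is bonded to the ring oxygen O1 and carries two hydrogens, H7a and H7b. In the products `CC1=NC[C-:7]=[O+:1]1` and `[H][H]`, C7 has no hydrogen left and is drawn with a negative formal charge next to a positively charged O1.

What has to happen? C7-H7a breaks, C7-H7b breaks, and H7a-H7b forms. The three reacting atoms C7, H7a and H7b make a ring of three at the transition state.

How high should the barrier be? The forecaster reasoned that two strong bonds from carbon to hydrogen would be given up for one bond between the hydrogens and a weak partial double bond from C7 to O1. It thought the lone pair on oxygen would be the only help to the carbon left behind. The imine nitrogen and the methyl group were expected to contribute nothing. From this it guessed a costly elimination.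

Where should the transition state lie? The forecaster argued that a step so costly in energy should have a late transition state, which would look like the products.

How should the two breaking bonds look there? The forecaster expected an uneven departure, in which one hydrogen would already be distant from carbon while the other would still be partly bonded. It guessed C7-H7a as the longer of the two and C7-H7b as the shorter.

Now the calculation, geometry before energy. At the start it gives C7-H7a at 1.10 Å at the reactant end of the path and C7-H7b at 1.10 Å. The saddle point has 0.95 Å for H7a-H7b and 1.83 Å for C7-H7a and 1.27 Å for C7-H7b at the transition state, and it carries a single imaginary frequency of 949i cm-1. Along the way, the path runs in one stage.

How far have the bonds changed? A word on the measures: the bond orders are of Wiberg's kind, in the IAO basis and the charges are IAO charges, at B3LYP-D3(BJ)/def2-SVP. By that count, on average the three forming and breaking bonds stand at 45% of their change in bond order at the transition state. The calculation also gives a bond order of 1.18 for C7-O1.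

What does the climb cost? For the convention, unless something else is named, an energy here is an electronic energy at ωB97M-V/def2-TZVP on geometries from B3LYP-D3(BJ)/def2-SVP in the gas phase, and a barrier is counted from the minimum at the reactant end of the path. The calculation gives a 91.9 kcal/mol barrier in electronic energy above the minimum at the reactant end of the path at ωB97M-V/def2-TZVP//B3LYP-D3(BJ)/def2-SVP in the gas phase.

The guesses can now be taken one at a time. On the height: the blind forecast of 88.0 kcal/mol for the barrier in electronic energy above the minimum at the reactant end of the path at ωB97M-V/def2-TZVP//B3LYP-D3(BJ)/def2-SVP in the gas phase came out 3.9 kcal/mol too low.

On the place of the saddle point: the blind forecast that the transition state would be late does not hold: the transition state is central.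

On one of the two breaking bonds: the blind forecast of 1.70 Å for C7-H7a at the transition state came out 0.13 Å too short, which counts as a hit.

On the other breaking bond: the forecast of 1.35 Å for C7-H7b came out 0.08 Å too long, which counts as a hit.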